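`c1cc(cc(Cl)c1/C=C1\SC(=S)N(C1=O)[CH:2]C(C)C)Cl.[CH2:3]=[CH:5]C(OC)=O`

The bond C2-C3 has to form in the reaction `c1cc(cc(Cl)c1/C=C1\SC(=S)N(C1=O)[CH:2]C(C)C)Cl.[CH2:3]=[CH:5]C(OC)=O>>O=C1N([C@@H:2]([CH2:3][CH:5]C(OC)=O)C(C)C)C(S/C1=C\c1ccc(cc1Cl)Cl)=S`, and no bond is drawn as breaking. C3-C5 becomes a single bond. The drawing shows an attack of a carbon radical on an alkene that carries an acceptor group.

In the substrate, C2 carries one hydrogen, an isopropyl group and the nitrogen of a five-membered ring. Besides that nitrogen, the ring holds one sulfur atom and three carbons: a carbonyl carbon, a thiocarbonyl carbon and a carbon with an exocyclic double bond to a methine carbon that bears a dichlorophenyl group. In the methyl acrylate, C3 is the terminal methylene carbon, and C5 carries one hydrogen and the ester group. In the product, C5 is the radical carbon next to the ester group, and C3 is a methylene group between C5 and C2.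

How close are C2 and C3 at the saddle point, and how much of the change in C3-C5 shows there? The methyl acrylate has a C3-C5 separation of 1.33 Å at the start of the path. The transition state shows C2-C3 measuring 2.27 Å in the transition structure and C3-C5 measuring 1.35 Å at the saddle. The product shows a C2-C3 length of 1.54 Å at the path's product end and C3-C5 measuring 1.48 Å at the product end.

How high does the barrier lie, and where does the step finish? Values are gas-phase electronic energy, measured from the partners' complex. The origin of the coordinates and energies is OrbMol v2, which is a neural network potential. The computation returns a 7.7 kcal/mol barrier for this addition. The step comes out with a -22.6 kcal/mol reaction energy, between the path's two minima. A single conformer and arrangement of the partners was followed, and a lower one may exist. The potential was trained to match ωB97M-V in def2-TZVPD.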